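The reactant `COC(OC)[CH:6]1[CH:4]=[CH:3][CH:1]=[CH:5]1` is a five-membered carbon ring with two double bonds and one saturated ring carbon, C6. That carbon bears two things outside the ring: the hydrogen H6 and a dimethoxymethyl group, a carbon that carries two methoxy groups. The ring neighbours of C6 are C4 and C5, each the end of a double bond as drawn. In the product `COC(OC)[C:6]1=[CH:4][CH:3]=[CH:1][CH2:5]1` the hydrogen sits on C5, and C6 keeps the dimethoxymethyl group.

Which bonds have to change? H6-C6 breaks and H6-C5 forms. Around the ring the drawn double bonds move over. C6-C4 rises to a double bond, and so does C3-C1. C4-C3 drops to a single bond, and so does C1-C5. The whole change, with labels, is `COC(OC)[C@@H:6]1[CH:4]=[CH:3][CH:1]=[CH:5]1>>COC(OC)[C:6]1=[CH:4][CH:3]=[CH:1][CH2:5]1`.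

What would one expect from the structures alone? The forecaster reasoned that the hydrogen only has to pass between two adjacent ring carbons, and that the ring should keep these two carbons close to each other. It reasoned that the dimethoxymethyl group is saturated and could not conjugate strongly with the new diene, so that its effect on the barrier should be slight. The hydrogen was expected to bridge C6 and C5 at the top of the path, with the old bond going and the new bond coming in a synchronous way. The forecaster thought the bridging arrangement would be close to symmetric, so the transition state should be central. No intermediate and no hidden shoulder were expected on the way.

Two conventions come before any number. For the energies, the level is B3LYP-D3(BJ)/def2-SVP in the gas phase and the energies are given in electronic energy, unless something else is named; a barrier is counted from the minimum at the reactant end of the path. For the bonds, the bond orders are of Wiberg's kind, in the IAO basis.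

Where does the hydrogen stand near the reactant end? The thing to look at is its distance to each of the two carbons: 6% into the stretch of the path in which the bonds change, the electronic energy at B3LYP-D3(BJ)/def2-SVP in the gas phase stands at 9.4 kcal/mol above the minimum at the reactant end of the path; H6-C5 is 1.86 Å long (bond order 0.04), H6-C6 is 1.12 Å long (0.82).

Where is the top of the path? On the same scale, the transition state lies at 51% of the stretch of the path in which the bonds change. At that place H6-C6 and H6-C5 are about equally far along at the transition state. On its position, the blind forecast that the transition state would be central holds: judged by how far the bond changes have come, the transition state is central.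

How high is the top? The saddle point stands for a barrier in electronic energy above the minimum at the reactant end of the path at B3LYP-D3(BJ)/def2-SVP in the gas phase that comes to 24.5 kcal/mol. On the same geometries, the second method yields a barrier in electronic energy above the minimum at the reactant end of the path at ωB97M-V/def2-TZVP//B3LYP-D3(BJ)/def2-SVP in the gas phase that comes to 25.3 kcal/mol. The blind forecast of 24.0 kcal/mol for the barrier in electronic energy above the minimum at the reactant end of the path at B3LYP-D3(BJ)/def2-SVP in the gas phase lies 0.5 kcal/mol under the calculated value and counts as a hit.

What is left to look at on the product side? Again the two distances from H6 are the ones to read: 97% into the stretch of the path in which the bonds change, the electronic energy at B3LYP-D3(BJ)/def2-SVP in the gas phase stands at 6.3 kcal/mol above the minimum at the reactant end of the path; H6-C5 is 1.13 Å long (bond order 0.85), H6-C6 is 1.85 Å long (0.04).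

Does the path have parts? As to its shape, the blind forecast that the path would run in one stage holds: along the path the bonds change in one stage.

Now the sequence of the two bonds to hydrogen. H6-C6 reaches half of its change at 50% of the stretch of the path in which the bonds change, and H6-C5 reaches half of its change at 53% of that stretch. The blind forecast that the two bonds would change together along the path is left without a verdict here.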